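I begin with what the forecaster had. It could see the structures, the bonds that change, the level, the medium and the question. It could see no number from the calculation. I start from the same drawing. The numbers come from OrbMol v2, a neural network potential.

The step as drawn: `O=c1c(/[CH:6]=[N:4]\c2ccc(F)cc2)coc2ccc([N+](=O)[O-])cc12.O=[C:8]([C@H]1CCC[N:5]1[C:7]1=[CH:3]COCC1)[OH:9]>>O=c1c([C@@H:6]([NH:4]c2ccc(F)cc2)[C@@H:3]2COCC/[C:7]2=[N+:5]2\CCC[C@@H]2[C:8](=O)[O-:9])coc2ccc([N+](=O)[O-])cc12`.

As drawn, the step is an addition of a proline enamine to an imine.

I read the left side. C6 is double-bonded to N4. N4 carries the fluorinated benzene ring. C3 is double-bonded to C7, and N5 is bonded to C7. C8 belongs to the acid group, and O9 bears H9. Now the right side. C6-C3 forms, N4-H9 forms and H9-O9 breaks. In the product C7 is double-bonded to N5, and C6-N4 and C7-C3 have dropped to single bonds. N5 carries a plus charge and O9 a minus charge.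

Now the forecast, as I retell it. The forecaster pictured C3 attacking C6 and the acid handing H9 to N4 in one cyclic arrangement. It judged the imine strongly activated by the ring on C6 and its nitro group. The forecaster reasoned that charge separation would be costly for this pair. It concluded that charge could only build as H9 reached N4. H9 should therefore stand nearer N4 than O9 at the transition state. The forecaster expected C6-C3 to be long there. For the energy, it reasoned that two polar partners would gain a great deal on meeting. It expected the charge separation to cost about as much again. The forecaster concluded that these two terms would nearly cancel.

I leave the forecast there and turn to the numbers.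

Barriers start at the separated molecules and are given as gas-phase electronic energy, save where noted.

How high is the step? The climb comes out as a barrier of 6.9 kcal/mol. Only one starting conformer was followed. The blind forecast of 3.0 kcal/mol for the barrier came out 3.9 kcal/mol too low. The two sides of the step differ by a reaction energy of -15.1 kcal/mol, between the separate, relaxed molecules of the two sides. A class correction from DFT has the saddle point lowered by three tenths of a kcal/mol.

I go to the saddle point itself. I take the bond between the two carbons. The saddle point has a C6-C3 distance of 2.34 Å at the transition state. The forecast of 2.05 Å for C6-C3 came out 0.29 Å too short. The product has a C6-C3 distance of 1.58 Å at the product end of the path.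

Now the acid hydrogen. The picture on the reactant side has an H9-O9 distance of 0.98 Å at the reactant end of the path, and the saddle point has an H9-O9 distance of 1.56 Å at the transition state.

I want bond orders as well. Bond orders are Wiberg's, from GFN2-xTB. For the two carbons I read a bond order of 0.27 for C6-C3 at the transition state. For the hydrogen I read a bond order of 0.12 for H9-O9 and a bond order of 0.76 for N4-H9. The enamine part shows a bond order of 1.41 for C7-C3 and a bond order of 1.35 for N5-C7. The imine part shows a bond order of 1.40 for C6-N4. The acid part shows a bond order of 1.40 for O9-C8.

One length remains, on the nitrogen side. The product has an N4-H9 distance of 1.02 Å at the product end of the path. The saddle point has an N4-H9 distance of 1.06 Å at the transition state. The forecast of 1.20 Å for N4-H9 came out 0.14 Å too long. The potential was fitted to ωB97M-V/def2-TZVPD.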